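Of the bonds to be made and broken in `C[C:5]1(C)[CH:3]=[C:2](c2ccc([N+](=O)[O-])cc2)[CH:6]=[CH:1][S:4]1>>C[C:5](C)=[CH:3]/[C:2](c1ccc([N+](=O)[O-])cc1)=[CH:6]\[CH:1]=[S:4]`, there is one, S4-C5, and it breaks. As drawn, from left to right, this step is a six-electron ring opening of a 2H-thiopyran, in which the bond from sulfur to the saturated ring carbon breaks, to an open-chain thiocarbonyl compound with a cis middle double bond. The reactant is a six-membered ring of one sulfur and five carbon atoms, read round from sulfur as S4, C1, C6, C2, C3, C5. Sulfur here carries two single bonds, S4-C1 and S4-C5, and sits between a vinylic carbon on one side and the saturated ring carbon on the other. That saturated carbon, C5, bears two methyl groups, and its two ring bonds run to S4 and C3. The ring holds two double bonds, C6-C1 and C3-C2, and the single bond C2-C6 joins them into a diene stretch. C1, C6 and C3 each bear one hydrogen. C2 bears a phenyl ring with a nitro group in the para position. In the open-chain product, S4-C1 rises to a double bond, as do C2-C6 and C5-C3, while C6-C1 and C3-C2 each drop to a single bond. S4 and C5, neighbours in the ring, are now the two ends of a six-atom chain. S4 is bound to C1 alone, through the new thiocarbonyl double bond, and C1 bears S4, C6 and its hydrogen. C5 is now an alkene end, bearing its two methyl groups and a double bond to C3. The two barriers are taken from the reactant at its lowest located minimum; one level serves throughout, B3LYP-D3(BJ)/def2-SVP, for geometries and harmonic frequencies too; free energies are for an ideal gas at 1 atm, 298.15 K; in this class one molecule passes through the saddle point. From electronic to Gibbs free energy a barrier adds three changes: zero-point energy, thermal enthalpy, and entropy times minus the temperature. The electronic barrier of this step, 21.9 kcal/mol, becomes 20.3 kcal/mol in free energy: the correction amounts to -1.6 kcal/mol. One molecule keeps its translation and nearly all its rotation: the entropy term alone comes to -0.3 kcal/mol. Counted over 53 of the class's steps, the correction has a median of -1.6 kcal/mol; the middle four fifths reach from -2.2 kcal/mol to -1.4 kcal/mol; the step told here lies inside that range. On a further step of the class take 1.6 kcal/mol off the electronic barrier and keep a margin of 0.6 kcal/mol: that held in at least four of five counted steps. For this step the median correction gives 20.3 kcal/mol, the computed barrier 20.3 kcal/mol: a gap of 0.0 kcal/mol, inside the margin. With the geometries unchanged, a better level, ωB97M-V/def2-TZVP, gives this step an electronic barrier of 30.3 kcal/mol.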